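`C[c:9]1[n:11][n:6][cH:2][n:8][n:4]1.c1csc([C:3]#[CH:7])c1`

Take C9-C3 and C2-C7, the two bonds that have to be made, with none to break, in `C[c:9]1[n:11][n:6][cH:2][n:8][n:4]1.c1csc([C:3]#[CH:7])c1>>C[C@:9]12[N:11]=[N:6][C@H:2]([N:8]=[N:4]1)[CH:7]=[C:3]2c1cccs1`. The step drawn here, read from left to right, is a Diels-Alder reaction of an azine with an alkyne. What is the azine? It is a six-membered ring running C9, N11, N6, C2, N8, N4, with four nitrogens and two carbons. You find a methyl group on C9 and a hydrogen on C2. And the alkyne? Its triple bond is C3-C7, with a hydrogen on C7 and a thiophene ring on C3, attached through the ring carbon next to sulfur. Which end meets which? C9-C3 joins the carbon with the methyl group to the carbon with the thiophene ring, and C2-C7 joins the two carbons that bear hydrogen. What is new in the product? You now have a bicyclic skeleton, in which three two-atom bridges link C9 and C2: N11-N6, N4-N8 and C3-C7, each drawn as a double bond. C9 bears the methyl group, N11, N4 and C3; C2 bears its hydrogen, N6, N8 and C7. On geometries from B3LYP-D3(BJ)/def2-SVP throughout: electronic energies in the gas phase, with barriers from the separated molecules. From B3LYP-D3(BJ)/def2-SVP to ωB97M-V/def2-TZVP this step's barrier goes from 12.0 kcal/mol to 19.0 kcal/mol: by +7.0 kcal/mol. Computed alike, 182 steps of its class show a median move of +4.5 kcal/mol; eight of ten moves range from +3.6 kcal/mol to +5.9 kcal/mol: this step lies over the upper end of that span. Take the barrier at B3LYP-D3(BJ)/def2-SVP of a next step computed alike and add the median of its class; the barrier at ωB97M-V/def2-TZVP should lie within 1.4 kcal/mol of that: for eight of ten or more of the counted steps the allowance was enough. Left as it stands, this step's 12.0 kcal/mol at B3LYP-D3(BJ)/def2-SVP lies 7.0 kcal/mol from its barrier at ωB97M-V/def2-TZVP; the sum comes to 16.5 kcal/mol with the median, 2.5 kcal/mol away: outside the allowance. This step does not belong to the 182 steps counted.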